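`COC[S:6]C.C[C:3](=[O:7])[O:8][OH:1]`

S6-O1 has to form and O1-O8 has to break: the sulfur of `COCSC` takes the oxygen O1 from `C[C:3](=[O:7])[O:8][OH:1]`. O1-H1 breaks too, and H1-O7 forms, on the oxygen drawn double-bonded to C3 in the reactant. C3-O7 drops to a single bond and O8-C3 rises to a double bond, which leaves `CC(=O)O` beside `COC[S@@](C)=O`. All of this belongs to one reaction step, with one saddle point to pass.

Anyone planning this oxidation wants a number for that saddle point, and a barrier is always a barrier at some level. The saddle point and the minima on both sides were optimised at B3LYP-D3(BJ)/def2-SVP, in the gas phase; every other level here is a single point on those geometries. How far does the barrier differ from one level to the next? Which way does each change of level take it? And what becomes of the reaction energy?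

Energies are given in electronic energy at B3LYP-D3(BJ)/def2-SVP in the gas phase, unless something else is named, and a barrier is counted from the separated molecules.

First comes a change of basis set alone: going from B3LYP-D3(BJ)/def2-SVP to B3LYP-D3(BJ)/6-31G(d)//B3LYP-D3(BJ)/def2-SVP, in electronic energy in the gas phase, moves the barrier, counted from the separated molecules, by 0.0 kcal/mol, which counts as about the same. Another functional and another basis set make up the next level: going from B3LYP-D3(BJ)/def2-SVP to M06-2X/6-311+G(d,p)//B3LYP-D3(BJ)/def2-SVP, in electronic energy in the gas phase, raises the barrier, counted from the separated molecules, by 12.4 kcal/mol. A further pair of that kind comes next: going from B3LYP-D3(BJ)/def2-SVP to ωB97M-V/def2-TZVP//B3LYP-D3(BJ)/def2-SVP, in electronic energy in the gas phase, raises the barrier, counted from the separated molecules, by 11.9 kcal/mol. Then the functional alone is swapped: going from B3LYP-D3(BJ)/def2-SVP to ωB97X-D/def2-SVP//B3LYP-D3(BJ)/def2-SVP, in electronic energy in the gas phase, raises the barrier, counted from the separated molecules, by 10.8 kcal/mol. That same functional on another basis set comes at the end: going from B3LYP-D3(BJ)/def2-SVP to ωB97X-D/def2-TZVP//B3LYP-D3(BJ)/def2-SVP, in electronic energy in the gas phase, raises the barrier, counted from the separated molecules, by 11.4 kcal/mol.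

Now the heights themselves, level by level: the barrier in electronic energy above the separated molecules in the gas phase, always with the saddle point and the minima on both sides as optimised at B3LYP-D3(BJ)/def2-SVP, comes to 5.7 kcal/mol at B3LYP-D3(BJ)/def2-SVP, 5.8 kcal/mol at B3LYP-D3(BJ)/6-31G(d), 18.1 kcal/mol at M06-2X/6-311+G(d,p), 17.6 kcal/mol at ωB97M-V/def2-TZVP, 16.5 kcal/mol at ωB97X-D/def2-SVP and 17.1 kcal/mol at ωB97X-D/def2-TZVP.

The other end of the step is the sulfoxide `COC[S@@](C)=O` with `CC(=O)O`, set against the two starting molecules. The calculation arrives at a reaction energy of -28.2 kcal/mol in electronic energy between the separate, relaxed molecules of the two sides at B3LYP-D3(BJ)/def2-SVP in the gas phase. Changing the basis set alone gives a reaction energy of -28.5 kcal/mol in electronic energy between the separate, relaxed molecules of the two sides at B3LYP-D3(BJ)/6-31G(d)//B3LYP-D3(BJ)/def2-SVP in the gas phase. The following single point gives a reaction energy of -31.3 kcal/mol in electronic energy between the separate, relaxed molecules of the two sides at M06-2X/6-311+G(d,p)//B3LYP-D3(BJ)/def2-SVP in the gas phase. Next stands a reaction energy of -41.2 kcal/mol in electronic energy between the separate, relaxed molecules of the two sides at ωB97M-V/def2-TZVP//B3LYP-D3(BJ)/def2-SVP in the gas phase. The two remaining levels give a reaction energy of -27.9 kcal/mol in electronic energy between the separate, relaxed molecules of the two sides at ωB97X-D/def2-SVP//B3LYP-D3(BJ)/def2-SVP in the gas phase and a reaction energy of -42.1 kcal/mol in electronic energy between the separate, relaxed molecules of the two sides at ωB97X-D/def2-TZVP//B3LYP-D3(BJ)/def2-SVP in the gas phase.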